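`Clc1ccc([CH:1]=[N+:3]=[N-:4])cc1.N#CC[C:5]#[CH:7]>>N#CC[C:5]1=[CH:7][N:4]=[N:3][C@@H:1]1c1ccc(Cl)cc1`

`[CH2:1]=[N+:3]=[N-:4].N#CC[C:5]#[CH:7]>>N#CC[C:5]1=[CH:7][N:4]=[N:3][CH2:1]1`

One class holds both reactions shown: taken from left to right as drawn, either one is a 1,3-dipolar cycloaddition of a diazo compound to an alkyne.

The single change between the two reactions stands on C1: in the hydrogen member C1 bears two hydrogen atoms, and in the 4-chlorophenyl member a 4-chlorophenyl group takes the place of one of them. On the left-hand side of each reaction stand two molecules. One is the diazo compound, a chain of C1, N3 and N4 in which C1 is doubly bonded to N3, N3 carries a positive formal charge and N4 a negative one. The other is the alkyne common to both members: C5 and C7 are joined by a triple bond, C7 bears a hydrogen atom, and C5 bears a methylene group that carries a cyano group. On the right-hand side of each reaction stands one molecule without formal charges, with a ring of five atoms: C1, N3, N4, C7 and C5. Two bonds are new there, C1-C5 and N4-C7. C1-N3 drops to a single bond, and C5-C7, triple on the left-hand side, is a double bond on the right-hand side. No bond of the left-hand side is gone. On both sides the changed group sits directly on C1, an atom whose bonds change; its chlorine atom stands further off, at the far end of the benzene ring.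

A difference of 1.0 kcal/mol or less is too close to call; above that, the lower reaction energy is the more negative or less positive one; right-hand side less left-hand side, taken between the separate, relaxed molecules of the two sides: that is either member's reaction energy; the level B3LYP-D3(BJ)/def2-SVP and the gas phase are common to the four reaction energies; the four numbers rest on the structures optimised at B3LYP-D3(BJ)/def2-SVP, on which the harmonic frequencies are computed at the same level; each free energy is that of ideal gases at 1 atm and 298.15 K; two molecules end as one in both reactions: translation and rotation are given up for vibration, a loss of entropy that the free energy counts and the electronic energy does not. For the reaction energy in electronic energy the calculation returns -51.8 kcal/mol for the 4-chlorophenyl member and -55.9 kcal/mol for the hydrogen member; the difference comes to 4.1 kcal/mol, and the lower value belongs to the hydrogen member. The 4-chlorophenyl member's reaction energy in free energy amounts to -34.1 kcal/mol, the hydrogen member's to -38.5 kcal/mol: the hydrogen member is lower in reaction energy by 4.4 kcal/mol. Subtracting the 4-chlorophenyl member's reaction energy from the hydrogen member's gives the energy of a formal exchange: the hydrogen member's reaction forwards, the 4-chlorophenyl member's backwards. Between electronic energy and free energy the shifts in reaction energy are +17.7 kcal/mol for the 4-chlorophenyl member, +17.4 kcal/mol for the hydrogen member: the difference goes from -4.1 kcal/mol to -4.4 kcal/mol, a change of 0.3 kcal/mol. For this class the count runs over 329 pairs, which draw on 315 reactions: 0.5 kcal/mol is the median size of a difference's change, 17.5 kcal/mol that of a reaction energy's shift; in eight pairs out of ten the change is 1.3 kcal/mol or less; a lower member can be named in electronic energy in 261 pairs: in free energy the same member is lower in 231, the other in none, and the call is too close in 30; this pair is part of that count. For a pair of the class that was not counted, the difference in electronic energy is kept as the estimate in free energy, with 1.3 kcal/mol either way covering eight cases out of ten; of the 261 ranked pairs the ranking survives in 231; for a single reaction energy the median shift is 17.5 kcal/mol, two times the difference's 0.5 kcal/mol or more; the 1.3 kcal/mol reflects how the differences scatter, not how accurate the harmonic treatment is. Carried over unchanged, this pair's difference would be off by 0.3 kcal/mol, within the 1.3 kcal/mol allowed; and the hydrogen member keeps the lower reaction energy from electronic energy to free energy.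

How often such an estimate holds was counted on some computed cases of the class; for further cases it may hold less often.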